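`C[Si](C)(C)O/[CH:1]=[CH:9]\[CH2:3][O:5][C:8](C(F)(F)F)=[NH:6]`

The forecaster thought at once of the siloxy group on C1 as a strong donor into the alkene. The step in question, as drawn, is `C[Si](C)(C)O/[CH:1]=[CH:9]\[CH2:3][O:5][C:8](C(F)(F)F)=[NH:6]>>C[Si](C)(C)O[C@H:1]([CH:9]=[CH2:3])[NH:6][C:8](C(F)(F)F)=[O:5]`. As drawn, from left to right, this step is a [3,3]-sigmatropic rearrangement of an allylic imidate to an amide (the Overman type).

Read from the left, the drawing has a trimethylsiloxy group on C1, and C1 is doubly bonded to C9. C9 is joined to the methylene carbon C3, and C3 carries O5. O5 is joined to C8, which bears the trifluoromethyl group and a double bond to N6, and N6 carries one hydrogen. Across the arrow, N6-C1 forms and O5-C3 breaks. In the same step C3-C9 rises to a double bond and C9-C1 drops to a single bond. C8-O5 rises to a double bond as well, and N6-C8 drops to a single bond. The siloxy group stays on C1 and the trifluoromethyl group stays on C8, and the product is an amide with a terminal vinyl group on C1.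

The forecaster pictured the allyl fragment with partial positive character at C1 and the imidate fragment with partial negative charge spread over N6 and O5. It reasoned that a donor on C1 would stabilise that polarisation. It thought that the trifluoromethyl group would make the imidate fragment a better acceptor of the departing negative charge. Both effects should push the step toward a dissociative, ion-pair-like transition state. The forecaster concluded that the barrier would stand below that of a plain aliphatic sigmatropic shift. A dissociative transition state would have O5-C3 strongly stretched. The forecaster reasoned that N6-C1 would still be long, because C1 with its donor would have no need to come close to N6 yet. It judged that the transition state as a whole would be central.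

The calculation can now be followed along the path, beginning with the bond that is lost. This bond opens the path with an O5-C3 distance of 1.47 Å at the reactant end of the path. The optimised structure of the transition state has an O5-C3 distance of 2.15 Å at the transition state. The forecast of 2.15 Å for O5-C3 proved exactly right, which counts as a hit.

The new bond closes the path with an N6-C1 distance of 1.47 Å at the product end of the path. Back at the transition state, the calculation places an N6-C1 distance of 2.36 Å at the transition state. The forecast of 2.30 Å for N6-C1 proved 0.06 Å too short, which counts as a hit.

The reacting atoms at the transition state form a ring of six atoms, in the chair form. How far has each bond in that ring come? Charges are IAO charges and bond orders are Wiberg bond orders in the IAO basis, at B3LYP-D3(BJ)/def2-SVP. For the forming and the breaking bond, the transition state has a bond order of 0.21 for N6-C1 at the transition state and a bond order of 0.25 for O5-C3. On the side of C8, the same structure has a bond order of 1.44 for C8-O5 and a bond order of 1.53 for N6-C8. The allyl part of the ring has a bond order of 1.54 for C3-C9 and a bond order of 1.35 for C9-C1.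

The charges on the four atoms of the two drawn bonds can be read in the same way, each from the reactant end to the transition state. Nitrogen carries a charge of -0.41 e on N6 at the reactant end of the path, then a charge of -0.51 e on N6 at the transition state. Oxygen carries a charge of -0.36 e on O5 at the reactant end of the path, then a charge of -0.46 e on O5 at the transition state. At one allyl terminus there is a charge of 0.09 e on C1 at the reactant end of the path, then a charge of 0.20 e on C1 at the transition state. At the other there is a charge of -0.05 e on C3 at the reactant end of the path, then a charge of -0.12 e on C3 at the transition state.

Bond orders can also be expressed as progress along the path. N6-C1 has made 22% of its change in bond order, and O5-C3 has made 71% of its change in bond order. The two forming and breaking bonds have made 47% of their change in bond order on average, and the calculation adds a synchronicity of 0.47 at the transition state. The blind forecast that the transition state would be central holds: this is a central transition state. At the transition state, O5-C3 is further along than N6-C1, and along the path O5-C3 changes before N6-C1. The path has a single stage.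

Energies come last. What follows is electronic energy at ωB97M-V/def2-TZVP on geometries from B3LYP-D3(BJ)/def2-SVP in the gas phase, with each barrier counted from the reactant at its lowest located minimum, wherever nothing else is named. For the step as a whole, the calculation yields a reaction energy that comes to -18.6 kcal/mol in electronic energy between the reactant and the product, each at its lowest located minimum at ωB97M-V/def2-TZVP//B3LYP-D3(BJ)/def2-SVP in the gas phase. Two solvents can be set beside the gas phase, each as a continuum. At B3LYP-D3(BJ)/def2-SVP, in electronic energy, the SMD (solvation model based on density) continuum model of toluene in place of the gas phase lowers the barrier, counted from the reactant at its lowest located minimum, by 2.1 kcal/mol. Next to it, at B3LYP-D3(BJ)/def2-SVP, in electronic energy, the SMD (solvation model based on density) continuum model of acetonitrile in place of the gas phase lowers the barrier, counted from the reactant at its lowest located minimum, by 4.3 kcal/mol.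

The climb from the reactant is the one quantity that remains. One set of structures, the saddle point and the minima on both sides as optimised at B3LYP-D3(BJ)/def2-SVP, gives a barrier in electronic energy above the reactant at its lowest located minimum in the gas phase of 24.1 kcal/mol at B3LYP-D3(BJ)/def2-SVP, 25.1 kcal/mol at B3LYP-D3(BJ)/def2-TZVP, 33.0 kcal/mol at M06-2X/6-31G(d), 30.2 kcal/mol at PBE0-D3(BJ)/def2-TZVP and 31.2 kcal/mol at ωB97M-V/def2-TZVP. The blind forecast of 22.0 kcal/mol for the barrier in electronic energy above the reactant at its lowest located minimum at ωB97M-V/def2-TZVP//B3LYP-D3(BJ)/def2-SVP in the gas phase proved 9.2 kcal/mol too low.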